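How high is the barrier of the step `COC(=O)[CH-:5][N+:7](=O)[O-].C[C:1](=[CH2:4])[C:6](C)=[O:9]>>COC(=O)[C@@H:5]([N+:7](=O)[O-])[CH2:4]/[C:1](C)=[C:6](\C)[O-:9]`, and what does its transition state look like?

The forecaster could see these structures, the bonds that change, the level and the medium, but it could see no number of the calculation. As drawn, from left to right, this step is a conjugate addition to an unsaturated carbonyl compound. Partner A is `COC(=O)[CH-:5][N+:7](=O)[O-]`, which bears C5 and N7, and partner B is `[CH2:4]=[C:1](C)[C:6](C)=[O:9]`, which bears C1, C4, C6 and O9. C5 carries the ester group, the nitro group and a formal negative charge. C4 is the methylene end of the double bond to C1, and C1 also carries a methyl group and the carbonyl carbon C6, which bears a second methyl group and O9. Only C5-C4 is drawn as a new bond. In the drawn product C4-C1 drops to a single bond, C1-C6 rises to a double bond, C6-O9 drops to a single bond and O9 carries the negative charge.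

The forecaster reasoned that the ester and nitro groups would make partner A a soft and sluggish nucleophile. It thought that the charge would sit largely on oxygen, and it argued that attack through carbon would cost desolvation. It expected the methyl group on C1 to make partner B a mediocre electrophile. The forecaster assumed that a polar aprotic medium would solvate the anion weakly. It reasoned that the meeting of two molecules would add an entropic penalty to the free energy. The forecaster concluded that these costs would fix the height of the barrier. For the geometry it expected a forming bond that would still be clearly longer than the product bond. It reasoned that the weak nucleophile and the mediocre electrophile should move the transition state slightly toward the product. The forecaster judged that charge would pass from one delocalized system to another, and it concluded that the transition state should be central.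

Now to the calculation. What follows is free energy (harmonic, 1 atm) at ωB97M-V/def2-TZVP on geometries from B3LYP-D3(BJ)/ma-def2-SVP (with p functions on hydrogen) in a conductor-like polarizable continuum model of dimethyl sulfoxide wherever nothing else is named, with each barrier counted from the separated molecules; the geometries were optimised in that medium too. The path has a single stage, and the saddle point has a single imaginary frequency of 473i cm-1. Between the two partners, the gap from the HOMO of partner A to the LUMO of partner B at B3LYP-D3(BJ)/ma-def2-SVP (with p functions on hydrogen), 4.1 eV, is smaller than the gap from the HOMO of partner B to the LUMO of partner A at B3LYP-D3(BJ)/ma-def2-SVP (with p functions on hydrogen), 6.0 eV.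

The energy of the saddle point comes next, and the calculation gives a barrier in electronic energy above the separated molecules at B3LYP-D3(BJ)/ma-def2-SVP (with p functions on hydrogen) in a conductor-like polarizable continuum model of dimethyl sulfoxide that comes to 9.3 kcal/mol. The 6.8 kcal/mol of electronic energy to distort partner A, the 13.6 kcal/mol of electronic energy to distort partner B and the electronic interaction energy of -11.1 kcal/mol between them add up to the barrier of 9.3 kcal/mol in electronic energy above the separated molecules at B3LYP-D3(BJ)/ma-def2-SVP (with p functions on hydrogen) in a conductor-like polarizable continuum model of dimethyl sulfoxide. Split by partner, the electronic distortion energy of partner B at B3LYP-D3(BJ)/ma-def2-SVP (with p functions on hydrogen) in a conductor-like polarizable continuum model of dimethyl sulfoxide, 13.6 kcal/mol, is larger than that of partner A, 6.8 kcal/mol. In free energy the step has a barrier in free energy (harmonic, 1 atm) above the separated molecules at ωB97M-V/def2-TZVP//B3LYP-D3(BJ)/ma-def2-SVP (with p functions on hydrogen) in a conductor-like polarizable continuum model of dimethyl sulfoxide that comes to 26.4 kcal/mol. The blind forecast of 18.0 kcal/mol for the barrier in free energy (harmonic, 1 atm) above the separated molecules at ωB97M-V/def2-TZVP//B3LYP-D3(BJ)/ma-def2-SVP (with p functions on hydrogen) in a conductor-like polarizable continuum model of dimethyl sulfoxide lies 8.4 kcal/mol under the calculated value. The overall step carries a 17.6 kcal/mol reaction energy in free energy (harmonic, 1 atm) between the separate, relaxed molecules of the two sides at ωB97M-V/def2-TZVP//B3LYP-D3(BJ)/ma-def2-SVP (with p functions on hydrogen) in a conductor-like polarizable continuum model of dimethyl sulfoxide.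

The optimised structure has C5-C4 measuring 1.93 Å at the transition state. The forecast of 2.15 Å for C5-C4 is 0.22 Å longer than the calculated value. Next comes C5-C4 measuring 1.59 Å at the product end of the path.

The bond orders are of Wiberg's kind, in the IAO basis and the charges are IAO charges, at B3LYP-D3(BJ)/ma-def2-SVP (with p functions on hydrogen). The forming bond shows C5-C4 with a bond order of 0.53 at the transition state, and C5-C4 has covered 60% of the way to its product bond order. Within partner B the saddle point has C4-C1 with a bond order of 1.34, C1-C6 with a bond order of 1.28 and C6-O9 with a bond order of 1.51. Partner A contributes C5-N7 with a bond order of 1.08. Across the new contact, partner A has given up 0.43 e of charge at the transition state, and partner B has taken up 0.43 e of charge at the transition state. The blind forecast that the transition state would be central holds: the transition state is central.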